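How large a share of its path has the step `C[Si](C)(C)O/[CH:1]=[CH:8]/[CH2:5][B:2]1OCCO1>>C[Si](C)(C)O[C@H:1]([CH:8]=[CH2:5])[B:2]1OCCO1` covered at its saddle point, and where does that stand among the steps of its class?

B2-C1 has to form and B2-C5 has to break. One bond to boron is made and one is lost, while the ring around boron is the same on both sides of the arrow. Along the carbon chain, C5-C8 rises to a double bond and C8-C1 drops to a single bond. The reactant, `C[Si](C)(C)O/[CH:1]=[CH:8]/[CH2:5][B:2]1OCCO1`, holds an open chain of three carbons: C1 and C8 share the double bond, and C5 is a methylene carbon that carries the boron atom B2. The product, `[CH2:5]=[CH:8][C@@H:1](O[Si](C)(C)C)[B:2]1OCCO1`, has the boron atom on C1 of that chain, and C5 has become the methylene end of a vinyl group.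

The step drawn here, read from left to right, is a 1,3-borotropic shift of an allylboron compound.

The reacting atoms carry different neighbours. C1 bears one hydrogen and a trimethylsilyloxy group, bonded through oxygen, in reactant and product alike. In the reactant that oxygen stands on a carbon of the double bond, and the double bond is drawn with the oxygen and C5 on opposite sides of it. C8 bears one hydrogen and is the middle atom of the chain, with a bond to boron on neither side of the arrow. C5 bears two hydrogens on both sides. The boron atom belongs to a five-membered ring of itself, two oxygen atoms and two methylene carbons, a cyclic ester of ethylene glycol. Boron therefore carries two oxygens and one carbon in reactant and product alike. The silicon atom carries three methyl groups and stays on its oxygen. In the reactant the silyloxy oxygen and the boron atom stand at opposite ends of the chain, on C1 and C5. In the product both stand on C1, which then carries four different groups: hydrogen, the silyloxy oxygen, boron and C8. C1 is drawn there with one defined configuration, a stereocentre that the reactant lacks.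

How far a bond has come means the share that it has made of its change in Wiberg bond order between the path's two ends; energies are electronic, at B3LYP-D3(BJ)/def2-SVP, in the gas phase, counted from the minimum at the reactant end of the path. The step has a barrier of 43.6 kcal/mol and a reaction energy of +7.9 kcal/mol. At the saddle point B2-C1 measures 1.80 Å (bond order 0.54) and B2-C5 measures 1.89 Å (bond order 0.48). On the mean the two forming and breaking bonds have come 54% of their way at the saddle point; the 52 steps of its class computed alike show a median of 54%, eight of ten between 51% and 58%: this step lies inside that span. These steps split at their median reaction energy, +5.4 kcal/mol: the less uphill half has its saddle points at a median of 53%, the other half at 54%: within a point of each other: in this class the two halves do not part; this step is of the more uphill half. Its class beside two others computed alike, in the order of their median reaction energies; each gives that median and the median of how far the bonds have come at the saddle points: a 1,3-dipolar cycloaddition of a nitrile imine to an alkene, 279 steps: -56.1 kcal/mol, 23%; a transfer of two hydrogens from formic acid to a carbonyl group, drawn as one step, 124 steps: -17.4 kcal/mol, 42%; this step's class, 52 steps: +5.4 kcal/mol, 54%. Within 4 points of the median of this step's class: there lie eight of ten or more of its steps, and so much a next step of the class has to allow for.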